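How high is the barrier of `C[c:8]1[n:2][cH:3][cH:10][n:4][n:7]1.CN(C)/[CH:5]=[CH:6]/C=O>>CN(C)[C@@H:5]1[C@@:8]2(C)[N:2]=[CH:3][C@H:10]([N:4]=[N:7]2)[C@H:6]1C=O`, and what does its transition state look like?

The forecaster could see the structures, the bonds that change, the level and the medium, and it could see no number of the calculation. As drawn, from left to right, this step is a Diels-Alder reaction of an azine with an alkene. Partner A is `C[c:8]1[n:2][cH:3][cH:10][n:4][n:7]1`, which bears N2, C3, N4, N7, C8 and C10, and partner B is `CN(C)/[CH:5]=[CH:6]/C=O`, which bears C5 and C6. Partner A is a six-membered ring with nitrogen at N2, N4 and N7, and its methyl group stands on C8. Partner B carries the dimethylamino group on C5 and the aldehyde group on C6. Two bonds form, C8-C5 and C10-C6, and the product is bicyclic. C5-C6 drops to a single bond, and the product has N2-C3 and N7-N4 drawn as double bonds.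

The forecaster reasoned that the three ring nitrogens drain partner A of electron density and that the dimethylamino group pushes density into partner B. It reasoned that C6 should be the nucleophilic end of partner B, since the nitrogen lone pair delocalizes toward that carbon. C10 was mistakenly thought to be the most electron-poor ring carbon, whereas C3 and C8, each ortho or para to two nitrogens, are more electron-poor. C8 should be somewhat stabilised by its methyl group. The forecaster expected C10-C6 to be the shorter of the two forming bonds at the transition state, and C8-C5 should stay clearly longer. The forecaster concluded that the transition state would be central overall, with one forming bond short and the other long. The forecaster expected the aldehyde group to temper the donor strength of partner B. That should keep the barrier from becoming very small, and the s-cis arrangement should push it up a little through dipole repulsion toward the ring nitrogens.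

Now the calculation. Energies are given in electronic energy at PBE0-D3(BJ)/def2-TZVP//B3LYP-D3(BJ)/def2-SVP in the gas phase, unless something else is named, and a barrier is counted from the separated molecules. Comparing the two ends of the step, the calculation gives a reaction energy in electronic energy between the separate, relaxed molecules of the two sides at PBE0-D3(BJ)/def2-TZVP//B3LYP-D3(BJ)/def2-SVP in the gas phase that comes to -0.8 kcal/mol. For the climb itself, on the geometries optimised at B3LYP-D3(BJ)/def2-SVP, the saddle point's and those of the minima on both sides, the barrier in electronic energy above the separated molecules in the gas phase comes to 22.3 kcal/mol at B3LYP-D3(BJ)/def2-SVP, 35.0 kcal/mol at B3LYP/6-31G(d), 27.2 kcal/mol at B3LYP-D3(BJ)/def2-TZVP, 27.4 kcal/mol at ωB97M-V/def2-TZVP and 22.7 kcal/mol at PBE0-D3(BJ)/def2-TZVP. The blind forecast of 17.0 kcal/mol for the barrier in electronic energy above the separated molecules at PBE0-D3(BJ)/def2-TZVP//B3LYP-D3(BJ)/def2-SVP in the gas phase was 5.7 kcal/mol too low.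

The geometry of the saddle point comes next. Take the bond at the methyl-bearing carbon. The optimised saddle point has a C8-C5 distance of 2.42 Å at the transition state, against a C8-C5 distance of 1.60 Å at the product end of the path. The blind forecast of 2.62 Å for C8-C5 at the transition state was 0.20 Å too long. The other new bond closes at C10. Here the computed structure has a C10-C6 distance of 1.81 Å, against a C10-C6 distance of 1.56 Å at the product end of the path. The blind forecast of 2.08 Å for C10-C6 at the transition state was 0.27 Å too long.

What remains is the electronic side and the look of the transition state. By bond order is meant the Wiberg bond order in the IAO basis, by charge the IAO charge, at B3LYP-D3(BJ)/def2-SVP. Turning to the frontier orbitals of the separate molecules, the gap from the HOMO of partner A to the LUMO of partner B at B3LYP-D3(BJ)/def2-SVP, 5.6 eV, is larger than the gap from the HOMO of partner B to the LUMO of partner A at B3LYP-D3(BJ)/def2-SVP, 3.7 eV. At the saddle point, partner A has taken up 0.27 e of charge at the transition state. The path runs in one stage. The forming bonds show a C8-C5 bond order of 0.23 at the transition state and a C10-C6 bond order of 0.62. Within the old ring, the same structure has an N2-C3 bond order of 1.65 and an N7-N4 bond order of 1.57. Measured against the whole path, C8-C5 stands at 26% of its change in bond order, and C10-C6 stands at 66% of its change in bond order. The two forming bonds have made 46% of their change in bond order on average. The blind forecast that the transition state would be central holds: the transition state is central.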